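`COC(=O)[C:5]1=[CH:9][C@@H:3]2[C@H](C)[C@H](SC)[C@H:6]1[O:4][C:2]2=O`

I start with what the drawing puts on the reacting atoms. C5 carries the ester group and stands double-bonded to C9. C3 carries the lactone carbonyl carbon C2 and stands next to the carbon with the methyl group. C6 carries the ring oxygen O4 and stands next to the carbon with the methylthio group. O4 closes the lactone onto C2. Now the whole step: `COC(=O)[C:5]1=[CH:9][C@@H:3]2[C@H](C)[C@H](SC)[C@H:6]1[O:4][C:2]2=O>>COC(=O)[C:5]1=[CH:6][C@@H](SC)[C@@H](C)[CH:3]=[CH:9]1.O=[C:2]=[O:4]`. As drawn, from left to right, this step is a retro-Diels-Alder loss of carbon dioxide from the bicyclic adduct of a 2-pyrone and an alkene.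

I count the changes. C3-C2 breaks. C6-O4 breaks. C3-C9 rises to a double bond, and C5-C6 rises to a double bond. C9-C5 drops to a single bond. O4-C2 rises to a double bond. The product side holds carbon dioxide and a six-membered carbocycle with two double bonds.

How high is the barrier? Before any number, I take the forecaster's line. The forecaster reasoned that carbon dioxide would leave as one fragment in a single step. It reasoned that the ester group on C5 would lower the barrier. The forecaster mistakenly judged that the lactone carbonyl, whose carbon is in fact trigonal, already pointed toward a linear arrangement, and so reasoned that the reorganization should be cheap.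

And the energy of the whole reaction? The forecaster reasoned that carbon dioxide and a diene conjugated with the ester would drive the step. It expected two strong broken bonds to pay against that, and it judged the balance to be downhill.

Now I commit to a convention. Unless something else is named, an energy here is an electronic energy at ωB97M-V/def2-TZVP on geometries from B3LYP-D3(BJ)/def2-SVP in the gas phase, and a barrier is counted from the reactant at its lowest located minimum. The calculation arrives at a barrier of 40.7 kcal/mol in electronic energy above the reactant at its lowest located minimum at ωB97M-V/def2-TZVP//B3LYP-D3(BJ)/def2-SVP in the gas phase. The blind forecast of 30.0 kcal/mol for the barrier in electronic energy above the reactant at its lowest located minimum at ωB97M-V/def2-TZVP//B3LYP-D3(BJ)/def2-SVP in the gas phase lies 10.7 kcal/mol under the calculated value.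

The path has a starting point of its own. That zero yields a barrier of 37.3 kcal/mol in electronic energy above the minimum at the reactant end of the path at ωB97M-V/def2-TZVP//B3LYP-D3(BJ)/def2-SVP in the gas phase.

I keep the structures and change the method. Keeping the structures of the saddle point and of the minima on both sides as B3LYP-D3(BJ)/def2-SVP gave them, the barrier in electronic energy above the reactant at its lowest located minimum in the gas phase is 33.3 kcal/mol at B3LYP-D3(BJ)/def2-SVP, 41.1 kcal/mol at M06-2X/def2-TZVP, 37.1 kcal/mol at ωB97X-D/6-311+G(d,p), 37.9 kcal/mol at ωB97X-D/def2-TZVP and 40.7 kcal/mol at ωB97M-V/def2-TZVP. I take the shifts one by one. Set against B3LYP-D3(BJ)/def2-SVP, M06-2X/def2-TZVP//B3LYP-D3(BJ)/def2-SVP raises the barrier, counted from the reactant at its lowest located minimum, by 7.8 kcal/mol, both in electronic energy in the gas phase. Next, set against B3LYP-D3(BJ)/def2-SVP, ωB97X-D/6-311+G(d,p)//B3LYP-D3(BJ)/def2-SVP raises the barrier, counted from the reactant at its lowest located minimum, by 3.8 kcal/mol, both in electronic energy in the gas phase. Then, set against B3LYP-D3(BJ)/def2-SVP, ωB97X-D/def2-TZVP//B3LYP-D3(BJ)/def2-SVP raises the barrier, counted from the reactant at its lowest located minimum, by 4.6 kcal/mol, both in electronic energy in the gas phase.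

Where does the step lead? The path ends with a reaction energy of -10.0 kcal/mol in electronic energy between the minima at the two ends of the path at ωB97M-V/def2-TZVP//B3LYP-D3(BJ)/def2-SVP in the gas phase. The same structures carry a reaction energy of -12.8 kcal/mol in electronic energy between the minima at the two ends of the path at B3LYP-D3(BJ)/def2-SVP in the gas phase. The calculation adds a reaction energy of -2.5 kcal/mol in electronic energy between the separate, relaxed molecules of the two sides at ωB97M-V/def2-TZVP//B3LYP-D3(BJ)/def2-SVP in the gas phase. The blind forecast of -14.0 kcal/mol for the reaction energy in electronic energy between the separate, relaxed molecules of the two sides at ωB97M-V/def2-TZVP//B3LYP-D3(BJ)/def2-SVP in the gas phase lies 11.5 kcal/mol under the calculated value.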